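Begin with what the drawings show. In `C/[N:6]=[N+:2](\C)[N-:5]C(=O)C(F)(F)F` three nitrogens form a chain. N6 carries a methyl group and is double-bonded to N2, N2 carries a methyl group and the positive charge, and N5 carries the negative charge and a trifluoroacetyl group. Call this the trifluoroacetyl member. In `C/[N:6]=[N+:2](\C)[N-:5]C(C)=O` the chain is drawn alike, with an acetyl group on N5, and this is the acetyl member. Both meet the alkyne `C[C:9]#[C:3]SC`, which has a methylthio group on C3 and a methyl group on C9. N6-C3 forms and N5-C9 forms, and a ring of five atoms closes.

What has been changed, and where does it sit? Three fluorines stand in place of three hydrogens on the methyl group of the acyl unit. That unit is attached to N5, an atom that gains a bond.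

What should this do to the barrier? The forecaster reasoned that the trifluoromethyl group would pull hard on the carbonyl and make the acyl group a stronger acceptor of the charge on N5. It reasoned that this would lower the empty orbital of the nitrogen chain. The forecaster expected the filled orbital of the alkyne to meet that empty orbital in the controlling interaction, tightening it. It thought that distortion at N5 would trim this advantage without reversing it. The forecaster expected the trifluoroacetyl member to have the lower barrier and put a figure on the gap.

What follows is electronic energy at ωB97M-V/def2-TZVP on geometries from B3LYP-D3(BJ)/def2-SVP in the gas phase wherever nothing else is named, with each barrier counted from the separated molecules. Now to the two barriers themselves: the blind forecast that the trifluoroacetyl member would have the lower barrier does not hold: the barrier in electronic energy above the separated molecules at ωB97M-V/def2-TZVP//B3LYP-D3(BJ)/def2-SVP in the gas phase for the acetyl member, 10.1 kcal/mol, is lower than that for the trifluoroacetyl member, 13.1 kcal/mol. As for the size of the gap, the blind forecast of 2.0 kcal/mol for the gap by which the trifluoroacetyl member would lie below the other, both barriers taken in electronic energy above the separated molecules at ωB97M-V/def2-TZVP//B3LYP-D3(BJ)/def2-SVP in the gas phase, came out 5.0 kcal/mol too large.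

What, then, is the actual separation between the members? The barrier in electronic energy above the separated molecules at ωB97M-V/def2-TZVP//B3LYP-D3(BJ)/def2-SVP in the gas phase of the acetyl member lies 3.0 kcal/mol below that of the trifluoroacetyl member.

A sceptic next wants to see the transition states, bond by bond. The acyl group stands on N5. The bond to ask about is N5-C9, and beside it N6-C3. Does either bond run ahead of its partner in either member? The bond orders are of Wiberg's kind, in the IAO basis, at B3LYP-D3(BJ)/def2-SVP. At the transition state of the trifluoroacetyl member, N6-C3 and N5-C9 are about equally far along. At the transition state of the acetyl member, N6-C3 and N5-C9 are about equally far along.

How far along the path does each saddle point stand? The transition state is early in both members.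

Do the two members part on the progress of the bonds? Set side by side, the two members are about the same in the mean share of their change in bond order that the two forming bonds have made, the share of its change in bond order that N6-C3 has made, the share of its change in bond order that N5-C9 has made and the synchronicity, all at the transition state.

Where does the step end? The reaction energy in electronic energy between the separate, relaxed molecules of the two sides at ωB97M-V/def2-TZVP//B3LYP-D3(BJ)/def2-SVP in the gas phase for the trifluoroacetyl member, -64.3 kcal/mol, is higher than that for the acetyl member, -67.1 kcal/mol.

One question remains: does the order of the two barriers hang on the method? The barrier in electronic energy above the separated molecules at B3LYP-D3(BJ)/def2-SVP in the gas phase for the acetyl member, 4.0 kcal/mol, is lower than that for the trifluoroacetyl member, 5.1 kcal/mol.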